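The first look goes to the structures: `C[Se@:4](=[O:2])[C:7]1(C#N)CCCC[CH2:5]1>>C[Se:4][OH:2].N#C[C:7]1=[CH:5]CCCC1`. As drawn, from left to right, this step is a selenoxide syn elimination. C5 and C7 are neighbours in a six-membered ring, and C7 carries both the cyano group and the selenium.

The forecaster thought first of a cyclic motion: O2 would take H5 from C5 while C7-Se4 would break. It reasoned that carbon-selenium bonds should be long and weak and that the selenoxide oxygen should be strongly basic. The forecaster argued that the cyano group on C7 should ease the cleavage by stabilising the charge developing there. The forecaster assumed that a conjugated product should help the energy balance. The entropic cost should be small because the step would be unimolecular and cyclic. The forecaster concluded that all this should make the barrier an easy one for this class. For the geometry, the forecaster expected H5 to stand between C5 and O2 with H5-C5 clearly stretched. C7-Se4 should stretch only moderately since carbon-selenium bonds should be long from the outset. The forecaster concluded that an exothermic step with an easy barrier should reach its transition state early.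

What has to be known first is the height of the climb. For all the energies that come, unless the sentence names something else, read every energy as free energy (harmonic, 1 atm) at ωB97M-V/def2-TZVP on geometries from B3LYP-D3(BJ)/def2-SVP in the gas phase and every barrier as measured from the reactant at its lowest located minimum. The calculation gives a 25.9 kcal/mol barrier above the reactant at its lowest located minimum, in free energy (harmonic, 1 atm) at ωB97M-V/def2-TZVP//B3LYP-D3(BJ)/def2-SVP in the gas phase. The blind forecast of 15.0 kcal/mol for the barrier in free energy (harmonic, 1 atm) above the reactant at its lowest located minimum at ωB97M-V/def2-TZVP//B3LYP-D3(BJ)/def2-SVP in the gas phase was 10.9 kcal/mol too low. And the balance between the two ends? Here the calculation has a reaction energy of -15.3 kcal/mol between the separate, relaxed molecules of the two sides, in free energy (harmonic, 1 atm) at ωB97M-V/def2-TZVP//B3LYP-D3(BJ)/def2-SVP in the gas phase.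

Is the saddle point a real one, and what moves in it? The optimised structure has a single imaginary frequency of 612i cm-1. The path runs in one stage. Within that mode, H5-O2 makes up 62% of the stretching of the three forming and breaking bonds in the imaginary mode; H5-C5 makes up 37% of the stretching of the three forming and breaking bonds in the imaginary mode; C7-Se4 makes up 1% of the stretching of the three forming and breaking bonds in the imaginary mode.

Three bonds have to be followed: H5-C5 breaks, H5-O2 forms and C7-Se4 breaks. Where does the hydrogen stand on its way across? The path takes the breaking bond from H5-C5 measuring 1.10 Å at the reactant end of the path to H5-C5 measuring 1.25 Å at the transition state. The forecast of 1.32 Å for H5-C5 was 0.07 Å too long, which counts as a hit. On the receiving side the structure has H5-O2 measuring 1.37 Å, set against H5-O2 measuring 0.97 Å at the product end of the path. And the carbon-selenium bond? The path takes it from C7-Se4 measuring 2.07 Å at the reactant end of the path to C7-Se4 measuring 2.63 Å at the transition state. The forecast of 2.30 Å for C7-Se4 was 0.33 Å too short.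

A distance says how far two atoms stand apart; the next thing to ask is how much of each bond remains. Here, by bond order is meant the Wiberg bond order in the IAO basis, by charge the IAO charge, at B3LYP-D3(BJ)/def2-SVP. The saddle point carries H5-C5 with a bond order of 0.56 at the transition state, H5-O2 with a bond order of 0.33 and C7-Se4 with a bond order of 0.35. The bond order of C7-Se4 at the transition state, 0.35, is smaller than that of H5-C5, 0.56. Beside these stand C5-C7 with a bond order of 1.23 at the transition state and Se4-O2 with a bond order of 1.13.

What happens to the charges on the selenium and the oxygen? Selenium goes from a charge of 1.08 e on Se4 at the reactant end of the path to a charge of 0.72 e on Se4 at the transition state. Oxygen goes from a charge of -0.85 e on O2 at the reactant end of the path to a charge of -0.70 e on O2 at the transition state.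

How far has each changing bond come? H5-C5 has covered 40% of the way to its product bond order; H5-O2 has covered 38% of the way to its product bond order; C7-Se4 has covered 53% of the way to its product bond order. The three forming and breaking bonds have made 44% of their change in bond order on average, and the calculation adds a synchronicity of 0.90 at the transition state. For the hydrogen's two bonds, at the transition state, H5-C5 and H5-O2 are about equally far along, and along the path H5-C5 and H5-O2 change together.

One question remains, the position of the saddle point along the path. The blind forecast that the transition state would be early does not hold: the transition state is central.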